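`Fc1cc(F)cc([CH2:7][OH:9])c1.C[N:3]=[CH2:2]>>Fc1cc(F)cc([CH:7]=[O:9])c1.C[NH:3][CH3:2]`

`C1CC1[CH2:7][OH:9].C[N:3]=[CH2:2]>>C1CC1[CH:7]=[O:9].C[NH:3][CH3:2]`

The pair shown is made of two reactions of a single class: each time, from left to right as drawn, an uncatalysed transfer of two hydrogens from an alcohol to an imine.

Both members share one imine on the left-hand side, with N3 doubly bonded to C2 and a methyl group on N3, and both share one amine on the right-hand side, dimethylamine. Beside the imine stands a primary alcohol, in which C7 carries O9 and H7 and O9 carries H9. Beside the amine stands an aldehyde, with C7 doubly bonded to O9. The right-hand side of each member has two bonds that the left-hand side has not, H7-C2 and H9-N3, and two others are gone, H7-C7 and O9-H9. C7-O9 rises to a double bond, and C2-N3 drops to a single bond.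

The one group that is changed is the group on C7. In the 3,5-difluorophenyl member it is a benzene ring with two fluorine atoms; in the cyclopropyl member it is a ring of three carbons. On both sides of each member the group is bonded directly to C7, an atom whose bonds change. The two fluorine atoms stand further off, at the meta positions of the ring. On the left-hand side C2 and N3 belong to the other molecule, and on the right-hand side they again stand in the other molecule.

A difference of 1.0 kcal/mol or less is too close to call; above that, the lower reaction energy is the more negative or less positive one; the four reaction energies are electronic energies, computed at B3LYP-D3(BJ)/def2-SVP; both reaction energies are defined alike: the difference between the separate, relaxed molecules of the two sides, with the left-hand side subtracted; in the solvent model no structure is relaxed again: reactants and products stand as optimised in the gas phase.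

The reaction energies in the gas phase are -11.6 kcal/mol (the 3,5-difluorophenyl member) and -12.3 kcal/mol (the cyclopropyl member); the two differ by 0.7 kcal/mol: too close to call.

In a conductor-like polarizable continuum model of acetonitrile, -10.4 kcal/mol is computed as the reaction energy of the 3,5-difluorophenyl member, -11.6 kcal/mol as that of the cyclopropyl member, so that the cyclopropyl member lies 1.2 kcal/mol lower.

The difference, the cyclopropyl member's reaction energy less the 3,5-difluorophenyl member's, is itself a reaction energy: that of a formal exchange, the cyclopropyl member's reaction run forwards and the 3,5-difluorophenyl member's run backwards.

The 3,5-difluorophenyl member's reaction energy shifts by +1.2 kcal/mol between the gas phase and the conductor-like model of acetonitrile; the cyclopropyl member's shifts by +0.7 kcal/mol: the difference goes from -0.7 kcal/mol to -1.2 kcal/mol, a change of 0.5 kcal/mol.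

For this class the count runs over 136 pairs, which draw on 126 reactions: the median sizes are 0.6 kcal/mol for the shift of a reaction energy and 0.5 kcal/mol for the change of a difference; in eight pairs out of ten the change stays at 1.0 kcal/mol or less; a lower member is named in the gas phase in 93 pairs; in the conductor-like model of acetonitrile that member stays lower in 91, gives way in none, and the call is too close in 2; this pair is one of the pairs counted for the class.

On a further pair from this class, no correction is applied: the difference in the gas phase is taken over in the conductor-like model of acetonitrile, and eight times out of ten that misses by 1.0 kcal/mol or less; of the 93 ranked pairs the ranking survives in 91; for a single reaction energy the median shift is 0.6 kcal/mol: above a difference's 0.5 kcal/mol, yet under twice that; the accuracy of the continuum model is not what these counts test.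

The rule, applied to this pair, misses by 0.5 kcal/mol, within the 1.0 kcal/mol allowed; the call is too close in the gas phase; in the conductor-like model of acetonitrile the lower reaction energy belongs to the cyclopropyl member.

How often such an estimate holds was counted on some computed cases of the class; for further cases it may hold less often.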